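`C(#Cc1c[cH:2][c:7]([C:6]([N:1]2[CH2:3]CSC[CH2:5]2)=[O:4])cn1)c1ccccc1`

A pyridine ring carries, at the carbon beside its ring nitrogen, an alkyne that leads to a phenyl ring. At C7, opposite that carbon, it carries the carbonyl carbon C6, whose neighbour N1 belongs to a thiomorpholine ring. The drawing is `C(#Cc1c[cH:2][c:7]([C:6]([N:1]2[CH2:3]CSC[CH2:5]2)=[O:4])cn1)c1ccccc1`. The moving part is the link C6-N1, which joins the carbonyl to the thiomorpholine ring. What happens here is a rotation about the carbon-nitrogen bond of a tertiary amide. C5 and C3 trade places: C5 is on the side of O4 in the starting form, C3 in the final form. OrbMol v2, a neural network potential, gave the geometries and energies.

The forecaster began from the partial double character of C6-N1, where the lone pair on N1 feeds into the carbonyl, and took the barrier to be mostly the resonance lost once rotation broke that overlap. C3 and C5 were both ring methylenes with the sulfur too remote to matter much, so the start and end were judged almost equal in energy, apart from ring and aryl conformation. The aryl group on C6 was thought to lower the barrier relative to a simple alkyl amide, as the ring at C7, pushed out of the carbonyl plane by the methylene facing it, found relief at the saddle point, and as its conjugation with the carbonyl competed with donation from nitrogen. Pulling the other way, the electron-poor pyridine with its alkyne made the carbonyl more demanding of the nitrogen lone pair, which was taken to raise the barrier slightly. The gas phase, with no polar surroundings to stabilise the more polar ground state, argued for a further reduction. At the saddle point N1 was pictured as pyramidalising with its lone pair roughly in the carbonyl plane, C6-N1 stretching toward an ordinary single bond between a carbonyl carbon and an amine nitrogen while C6-O4 shortened slightly.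

The calculation then supplies the figures. All is gas phase and electronic energy, with the first minimum as the zero. The path involves a climb of 13.5 kcal/mol to the saddle point. Only one starting conformer was followed. For the barrier the guess was 15.0 kcal/mol, 1.5 kcal/mol too high. The end lies at 0.0 kcal/mol against the start, which counts as level. The drawing makes C5 and C3 equivalent: the two ends differ only in how the rest is folded. Only one of the two ways over the top was computed.

The geometry follows the turn step by step. C6-N1 is 1.37 Å in the starting form, 1.43 Å at the top of the barrier and 1.37 Å in the final form. For the axis at the saddle point the guess was 1.44 Å, 0.01 Å too long. The angle sum at N1 reads about 340° at the top of the barrier, against 355° in the starting form and 355° in the final form. In the starting form the torsion O4-C6-N1-C3 is about 150°, at the top of the barrier 66°, in the final form about 0°. At the top of the barrier the dihedral angle O4-C6-N1-C5 comes to -66°; it is about 0° in the starting form and about -150° in the final form. At the top of the barrier both groups on N1 lean toward O4, one on each face of the carbonyl plane. At the top of the barrier C6-O4 comes to 1.21 Å; it is 1.22 Å in the starting form and 1.22 Å in the final form. Attention then passes to the aryl side of the carbonyl. In the starting form C6-C7 is 1.50 Å, at the top of the barrier 1.49 Å, in the final form 1.50 Å. In the starting form the twist about C6-C7 (zero when flat) is about 45°, at the top of the barrier about 0°, in the final form about 45°. The group joined through C6-C7 turns as well. The potential's training target was ωB97M-V/def2-TZVPD, which it reproduces approximately.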